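Bonds to make and bonds to lose, by atom label, starting from the drawing: `O=[C:8]=[C:4](Cl)Cl.CC[C:9]#[C:3][Si](C)(C)C>>CC[C:9]1=[C:3]([Si](C)(C)C)[C:4](Cl)(Cl)[C:8]1=O`. The step drawn here, read from left to right, is a [2+2] cycloaddition of a ketene with an alkyne to a cyclobutenone.

The left side holds two molecules. One is dichloroketene, `O=[C:8]=[C:4](Cl)Cl`, a chain of oxygen, C8 and C4 joined by two double bonds. The other is the alkyne `CC[C:9]#[C:3][Si](C)(C)C`, with C9 and C3 as its two triple-bonded carbons. The right side holds one molecule, `CCC1=C([Si](C)(C)C)C(Cl)(Cl)C1=O`, whose four-membered ring is made of carbon atoms alone.

Two bonds form. C4-C3 forms between the chlorine-bearing end of the ketene and the silicon-bearing alkyne carbon. C8-C9 forms between the central ketene carbon and the ethyl-bearing alkyne carbon. C4-C8, a double bond in the ketene, drops to a single bond. C9-C3, drawn triple in the alkyne, is drawn double in the product. No pair of atoms joined on the left is apart on the right, which leaves the drawing with two new links and no link lost outright.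

At the reacting atoms, C4 carries two chlorine atoms, C8 the oxygen, C3 the trimethylsilyl group and C9 the ethyl group. In the product, C8 is a ketone carbon, C4 is a saturated carbon, and C3 and C9 are the two ends of the carbon-carbon double bond.

A reaction energy here is the product side's energy less the reactant side's, taken between the separate, relaxed molecules of the two sides; in this class two molecules become one; geometries, harmonic frequencies and energies are all computed at B3LYP-D3(BJ)/def2-SVP in the gas phase; each species counts as an ideal gas at 1 atm, 298.15 K; what is called the entropy term is minus the temperature times the change of entropy: plus where entropy is lost, minus where it is gained. For this step the calculation gives a reaction energy of -55.1 kcal/mol in electronic energy and of -37.9 kcal/mol in free energy: its correction is +17.2 kcal/mol. Two molecules end as one, so free motion has turned into vibration: the entropy term alone comes to +15.0 kcal/mol; the remaining +2.2 kcal/mol of the correction comes from zero-point energy and thermal enthalpy. Across all classes, over 30,148 computed steps in which two molecules become one (none larger than 28 non-hydrogen atoms), the median correction is +18.1 kcal/mol, four in five from +16.0 kcal/mol to +19.8 kcal/mol; without a class to go by, the rule by the count of molecules gives the estimate: the electronic reaction energy plus 18.1 kcal/mol, with a margin of 2.1 kcal/mol. That count is mostly of cycloadditions, though, and a whole class of any kind can lie outside its margin, often at about 15 kcal/mol. Narrowed to this class (108 counted steps) the median correction is +16.4 kcal/mol and four in five fall between +15.1 kcal/mol and +18.1 kcal/mol; this step lies inside that range. For a further step of the class: add 16.4 kcal/mol to its electronic reaction energy to obtain the one in free energy; margin 1.7 kcal/mol, that range's farthest reach from its median, which covers at least four in five of the counted steps; both margins are on the correction between the two kinds of energy, neither on the level's own error. This step by the count of molecules: -37.0 kcal/mol, against -37.9 kcal/mol from the calculation, a gap of 0.9 kcal/mol, inside the count's margin of 2.1 kcal/mol. The class's rule yields -55.1 kcal/mol plus 16.4 kcal/mol, that is -38.7 kcal/mol, and leaves 0.8 kcal/mol to the computed -37.9 kcal/mol: inside the class's margin of 1.7 kcal/mol; the nearer estimate is the class's.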